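Exam question: for the step `CC(C)O[C:4]([CH-:5][N+:1]#[C:10]C)=[C:3](C)[CH3:8]>>CC(C)O/[C:4](=[CH:5]/[N:1]=[CH:10]/C)[C:3](C)=[CH2:8]`, trace the path from the reactant end to the product end, and state where the transition state lies and how high the barrier stands.

Answer: at the reactant end stands `C[C:10]#[N+:1][CH-:5][C:4](OC(C)C)=[C:3](C)[CH3:8]`. C10 carries a methyl group and is triply bonded to N1, which bears the formal positive charge. N1 is singly bonded to C5, a carbon with one hydrogen and the formal negative charge. C5 is joined to C4, which carries the isopropoxy group through its oxygen and is doubly bonded to C3. C3 holds two methyl groups, and one of them is C8. H8 is one of the three hydrogens on C8, and C10 holds no hydrogen in the reactant. The chain that links C8 to C10 runs through C3, C4, C5 and N1.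

The product end is `[CH2:8]=[C:3](C)/[C:4](=[CH:5]\[N:1]=[CH:10]\C)OC(C)C`, which has no formal charges. There C10 carries the former H8 and is doubly bonded to N1, C5 is doubly bonded to C4, and C3 is doubly bonded to C8. The isopropoxy group on C4, the methyl group on C10 and the other methyl group on C3 stay as drawn.

As drawn, from left to right, this step is a [1,6] shift of hydrogen from a methyl group, cis to the dipole on the far carbon of the vinyl group, to the nitrile carbon of a C-vinyl nitrile ylide, giving a 2-azatriene.

One bond forms and one breaks: H8-C10 forms, and H8-C8 breaks. In the same step C8-C3 rises to a double bond, C4-C5 rises to a double bond, and C3-C4 drops to a single bond. N1-C5 is drawn as a single bond on both sides.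

For all that comes now, the level is B3LYP-D3(BJ)/def2-SVP in the gas phase, the energies are given in electronic energy and a barrier is counted from the minimum at the reactant end of the path, unless something else is named. In addition, bond orders are Wiberg bond orders in the IAO basis. The path has a single stage.

Look at H8 and its two carbons, C8 and C10: once 3% of the stretch of the path in which the bonds change lies behind, the electronic energy at B3LYP-D3(BJ)/def2-SVP in the gas phase has come to 7.0 kcal/mol above the minimum at the reactant end of the path; H8-C10 measures 2.09 Å (bond order 0.05), H8-C8 measures 1.12 Å (0.89).

Where does the transition state lie? The transition state lies at 53% of the stretch of the path in which the bonds change.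

How far have the bond changes come there? Judged by how far the bond changes have come, the transition state is early.

How high is the barrier? The climb comes out as a 12.3 kcal/mol barrier at B3LYP-D3(BJ)/def2-SVP in the gas phase, in electronic energy, above the minimum at the reactant end of the path. Beside it stands a 16.7 kcal/mol barrier at ωB97M-V/def2-TZVP//B3LYP-D3(BJ)/def2-SVP in the gas phase, in electronic energy, above the minimum at the reactant end of the path.

What do H8, C8 and C10 show at the top? Once 53% of the stretch of the path in which the bonds change lies behind, the electronic energy at B3LYP-D3(BJ)/def2-SVP in the gas phase has come to 12.3 kcal/mol above the minimum at the reactant end of the path; H8-C10 measures 1.47 Å (bond order 0.36), H8-C8 measures 1.29 Å (0.57).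

At 53% of that stretch the path is not yet at its end: the energy there lies 29.0 kcal/mol above the minimum at the product end of the path. The calculation finds a reaction energy of -16.7 kcal/mol at B3LYP-D3(BJ)/def2-SVP in the gas phase, in electronic energy, between the minima at the two ends of the path.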